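Which bonds have to be made and broken in `COc1cccc([C:8]#[C:5][CH2:1][N+:2](C)(C)[O-:9])c1>>COc1cccc([C:8](=[C:5]=[CH2:1])[O:9][N:2](C)C)c1`, and what do the atoms around them carry?

C8-O9 has to be made and C1-N2 has to be broken. The step drawn here, read from left to right, is a [2,3] shift of propargylamine N-oxides to O-allenyl hydroxylamines. Let us go through the reactant patiently. N2 is a nitrogen with a formal positive charge, and it bears two methyl groups, the methylene carbon C1 and the oxygen O9. O9 has no other partner and carries the formal negative charge. C1 links N2 to the alkyne, whose two carbons are C5 and C8. C5 bears C1, while C8 bears a benzene ring with a methoxy group meta to the alkyne. In the reactant, O9 and C8 are joined only through N2, C1 and C5.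

The product is uncharged. New in it is the C8-O9 bond, which puts oxygen on the carbon that bears the benzene ring. C5-C1, drawn single in the reactant, is drawn double here, and C8-C5, drawn triple in the reactant, is drawn double as well. The three carbons now form an allene with C5 at its centre. C1 is a terminal methylene group, and N2 is a neutral nitrogen that bears O9 and the two methyl groups.

The geometries come from B3LYP-D3(BJ)/def2-SVP; the barriers, electronic energies in the gas phase, count from the reactant at its lowest located minimum. Between B3LYP/def2-SVP and B3LYP-D3(BJ)/def2-SVP this step's barrier moves by -1.4 kcal/mol: from 14.2 kcal/mol to 12.8 kcal/mol. The moves of 36 steps computed alike in its class have the median 0.0 kcal/mol; between -1.3 kcal/mol and +0.3 kcal/mol fall eight of ten moves: this step lies under the lower end of that span. Little comes from the class's median move, 0.0 kcal/mol, so look to the allowance; the B3LYP-D3(BJ)/def2-SVP barrier of a next step computed alike is estimated from its B3LYP/def2-SVP barrier by adding the class's median, and 1.3 kcal/mol is the allowance: it held in eight of ten or more of these steps. Taken as it is, this step's barrier at B3LYP/def2-SVP misses the one at B3LYP-D3(BJ)/def2-SVP by 1.4 kcal/mol; the sum with the median, 14.2 kcal/mol, is 1.4 kcal/mol off, outside the allowance. The 36 steps counted include this step. On the same geometries the more reliable ωB97M-V/def2-TZVP gives this step a barrier of 22.8 kcal/mol.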